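`C[C:5](=[O:6])[C:2](c1cccnc1)=[C:7]=[O:3].C[CH:10]=[O:1]>>C[C:5]1=[C:2](c2cccnc2)[C:7](=[O:3])[O:1][C@@H:10](C)[O:6]1`

`C[C:5](=[O:6])[C:2](c1cccnc1)=[C:7]=[O:3].[CH2:10]=[O:1]>>C[C:5]1=[C:2](c2cccnc2)[C:7](=[O:3])[O:1][CH2:10][O:6]1`

One class holds both reactions shown: taken from left to right as drawn, either one is a [4+2] cycloaddition of an alpha-oxoketene with a carbonyl compound to a 1,3-dioxin-4-one.

The two reactions differ at a single place: the methyl member carries a methyl group on C10, and the hydrogen member carries a hydrogen atom there. On the left-hand side of each reaction stand two molecules. One is the alpha-oxoketene, in which C5 bears the ketone oxygen O6, C2 bears a pyridine ring, and C7 bears O3 and is doubly bonded to C2. The other is the carbonyl compound with its double bond C10-O1: acetaldehyde in the methyl member, formaldehyde in the hydrogen member. On the right-hand side of each reaction stands one molecule, which contains a six-membered ring. That ring runs through C5, C2, C7, O1, C10 and O6. Two bonds form, O6-C10 and C7-O1, and no bond breaks. C10-O1 drops to a single bond, O6-C5 drops to a single bond and C2-C7 drops to a single bond. C5-C2 rises to a double bond. The changed group sits directly on C10, an atom whose bonds change, on both sides of the reaction: on the left-hand side it is attached to the carbonyl carbon of the partner, and on the right-hand side to the ring carbon between O1 and O6.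

Both reaction energies are defined alike: the difference between the separate, relaxed molecules of the two sides, with the left-hand side subtracted; two reaction energies within 1.0 kcal/mol of each other are too close to call; otherwise the more negative one is named as the lower; neither the kind of energy nor the level changes: each number is an electronic reaction energy at B3LYP-D3(BJ)/def2-SVP; reactants and products keep their gas-phase structures, and the solvent model is applied to these in a single-point calculation.

In the gas phase, -36.1 kcal/mol is computed as the reaction energy of the methyl member, -38.4 kcal/mol as that of the hydrogen member; the hydrogen member's reaction energy is the lower of the two, by 2.3 kcal/mol.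

For the reaction energy in a conductor-like polarizable continuum model of toluene the calculation returns -35.1 kcal/mol for the methyl member and -37.8 kcal/mol for the hydrogen member; the two differ by 2.7 kcal/mol, with the hydrogen member the lower.

Run the hydrogen member's reaction forwards and the methyl member's backwards, on paper: the energy of that exchange is the hydrogen member's reaction energy less the methyl member's.

The shifts from the gas phase to the conductor-like model of toluene are +1.0 kcal/mol (the methyl member) and +0.6 kcal/mol (the hydrogen member); the difference was -2.3 kcal/mol and becomes -2.7 kcal/mol: a change of 0.4 kcal/mol.

For this class the count runs over 824 pairs, which draw on 468 reactions: the median shift of a reaction energy is 0.9 kcal/mol in size, the median change of a difference 0.3 kcal/mol; eight in ten differences change by 0.6 kcal/mol or less; for the 551 pairs that can be ranked in the gas phase, the ranking in the conductor-like model of toluene is the same in 524, reversed in none and too close to call in 27; that count includes this pair.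

On a further pair from this class, the difference in the conductor-like model of toluene can be put equal to the one in the gas phase, a rule that is off by 0.6 kcal/mol or less eight times out of ten; the ranking is kept in 524 of 551 ranked pairs; the 0.3 kcal/mol of a difference compares with 0.9 kcal/mol for a reaction energy on its own: at least double; agreement between the two settings is counted; the accuracy of the continuum model is a separate matter.

For this pair the rule is off by 0.4 kcal/mol, a miss within the 0.6 kcal/mol that covers eight pairs in ten; the hydrogen member stays the lower member, in the gas phase and in the conductor-like model of toluene.

How often such an estimate holds was counted on some computed cases of the class; for further cases it may hold less often.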